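The reactant `C=[CH:4][CH:5](O)[O:3][C:8](C)=[CH2:2]` carries its reacting atoms in one chain. C5 bears a hydroxyl group, a hydrogen, the ether oxygen O3 and the vinyl carbon C4. O3 is bonded to C8, which bears a methyl group and is doubly bonded to the terminal methylene carbon C2. H2 is one of the two hydrogens on C2. The products are `O=CO`, `C#CC` and `C=C`, three molecules from one.

Setting reactant and products side by side gives the list of changes. C2-H2 breaks, C8-O3 breaks and C5-C4 breaks, while C4-H2 forms as the only new single bond. C5-O3 rises to a double bond, and the double bond between C8 and C2 is drawn as a triple bond in the product. The six atoms C2, H2, C4, C5, O3 and C8 close a ring of six at the transition state.

What would one anticipate from the drawing alone? The forecaster reasoned that H2 is held strongly by an unsaturated carbon and that its departure would demand a large rehybridisation of C2. It reasoned that three partly broken bonds would have to be carried at once, with one new single bond in return. The forecaster thought that the hydroxyl group on C5 would support the emerging carbonyl and that the methyl group on C8 would ease the loss of O3, but that neither would compensate for the cost of the vinylic hydrogen. The barrier was expected to stand above that of ordinary hydrogen shifts through such a ring. For the geometry, the forecaster expected the cleavage between the heavy atoms to be further along than the hydrogen shift. C5-C4 should then be strongly stretched, while C2-H2 should be elongated yet still keep a good share of its bonding.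

The geometry of the saddle point comes next. The calculation gives lengths of 1.32 Å for C4-H2 and 1.40 Å for C2-H2 and 1.93 Å for C8-O3 and 2.03 Å for C5-C4 at the transition state. For the breaking bond to hydrogen, the forecast of 1.40 Å for C2-H2 came out exactly right, which counts as a hit. For the breaking carbon-carbon bond, the forecast of 2.15 Å for C5-C4 came out 0.12 Å too long, which counts as a hit. Of the two contacts of H2, C2-H2 at the transition state, 1.40 Å, is longer than C4-H2, 1.32 Å.

Lengths of different kinds of bond are hard to set against one another, and bond orders serve for that purpose; bond orders are Wiberg bond orders in the IAO basis and charges are IAO charges, at B3LYP-D3(BJ)/def2-SVP on the data set's geometries. On how far the three breaking bonds have come: C2-H2 stands at 57% of its change in bond order at the transition state, C5-C4 stands at 57% of its change in bond order, and C8-O3 stands at 62% of its change in bond order. For the new bond, C4-H2 stands at 50% of its change in bond order. On the question of heavy-atom cleavage against hydrogen shift: the blind forecast that C5-C4 would be further along than C2-H2 at the transition state does not hold: C2-H2 and C5-C4 are about equally far along at the transition state. The two bonds that gain multiple-bond character show a C8-C2 bond order of 2.28 at the transition state and a C5-O3 bond order of 1.40. Over the whole ring, on average the four forming and breaking bonds stand at 57% of their change in bond order, and the transition state is central.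

How is the charge spread around the ring? The calculation gives a charge of -0.46 e on O3 at the transition state and a charge of 0.34 e on C5. The hydrogen between its two carbons carries a charge of 0.18 e on H2, flanked by a charge of -0.35 e on C2 and a charge of -0.27 e on C4.

The remaining question is what this costs. For all that comes next, energies are given in electronic energy at B3LYP-D3/TZVP in the gas phase, unless something else is named, and a barrier is counted from the reactant as the data set optimised it on its own. The energies are the RGD1 data set's own, at B3LYP-D3/TZVP; the set assigned the saddle point to this reaction with a trained classifier and reports no path followed from it at a DFT level; bond orders and charges are ours, at B3LYP-D3(BJ)/def2-SVP on the data set's geometries. The calculation gives an 88.4 kcal/mol barrier in electronic energy at B3LYP-D3/TZVP in the gas phase (above the reactant as the data set optimised it on its own). Held against that number, the blind forecast of 70.0 kcal/mol for the barrier in electronic energy at B3LYP-D3/TZVP in the gas phase (above the reactant as the data set optimised it on its own) came out 18.4 kcal/mol too low. For the two sides, the calculation gives a reaction energy of 32.8 kcal/mol in electronic energy at B3LYP-D3/TZVP in the gas phase (between the molecules of the two sides, each as the data set optimised it on its own). For the back reaction, in which three molecules meet in one ring, the calculation gives a reverse barrier of 55.5 kcal/mol in electronic energy at B3LYP-D3/TZVP in the gas phase (above the separate products, each as the data set optimised it on its own).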